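`C[C:9]#[N+:6][CH2-:1].CN(C)/[CH:3]=[CH:5]/C=O`

Two bonds have to be made: C9-C5 forms and C1-C3 forms. None is marked as breaking. I start from `C[C:9]#[N+:6][CH2-:1]`, where C1 is the methylene end with the formal negative charge, N6 bears the positive charge, and C9 carries the methyl group. The other molecule is `CN(C)/[CH:3]=[CH:5]/C=O`. There C3 holds the dimethylamino group and C5 holds the aldehyde group. C1 goes to C3, C9 goes to C5. The chain C1, N6, C9 is already linked, and C3 is already linked to C5, so a ring closes. The product `CN(C)[C@@H:3]1[CH2:1][N:6]=[C:9](C)[C@H:5]1C=O` has a five-membered ring as drawn. In it C5-C3 drops to a single bond, and C9-N6 drops from a triple to a double bond. The dimethylamino group and the aldehyde group end up on neighbouring ring carbons.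

The saddle point has the aldehyde carbonyl group s-trans to the reacting C5-C3 double bond. Its structure, and the minima on both sides, were optimised at B3LYP-D3(BJ)/def2-SVP. Every other level is a single point on those structures.

Now I need energies, and a convention comes with them: what follows is electronic energy at B3LYP-D3(BJ)/def2-SVP in the gas phase wherever nothing else is named, with each barrier counted from the separated molecules.

What is open? How high is the barrier at the level of the geometries? What does each of the four other levels do to that number?

I take the shifts one level at a time. I keep the same functional name and remove the added term: set against B3LYP-D3(BJ)/def2-SVP, B3LYP/6-31G(d)//B3LYP-D3(BJ)/def2-SVP raises the barrier, counted from the separated molecules, by 7.0 kcal/mol, both in electronic energy in the gas phase. Next, the basis set with the other name: set against B3LYP-D3(BJ)/def2-SVP, B3LYP-D3(BJ)/def2-TZVP//B3LYP-D3(BJ)/def2-SVP raises the barrier, counted from the separated molecules, by 1.3 kcal/mol, both in electronic energy in the gas phase. Then another functional: set against B3LYP-D3(BJ)/def2-SVP, M06-2X/6-311+G(d,p)//B3LYP-D3(BJ)/def2-SVP moves the barrier, counted from the separated molecules, by 0.9 kcal/mol, which counts as about the same, both in electronic energy in the gas phase. One level remains: set against B3LYP-D3(BJ)/def2-SVP, ωB97M-V/def2-TZVP//B3LYP-D3(BJ)/def2-SVP raises the barrier, counted from the separated molecules, by 2.2 kcal/mol, both in electronic energy in the gas phase.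

That settles the shifts. Now the barriers themselves, in the same order of levels: keeping the structures of the saddle point and of the minima on both sides as B3LYP-D3(BJ)/def2-SVP gave them, the barrier in electronic energy above the separated molecules in the gas phase is 7.4 kcal/mol at B3LYP-D3(BJ)/def2-SVP, 14.4 kcal/mol at B3LYP/6-31G(d), 8.7 kcal/mol at B3LYP-D3(BJ)/def2-TZVP, 8.3 kcal/mol at M06-2X/6-311+G(d,p) and 9.6 kcal/mol at ωB97M-V/def2-TZVP.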